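`C[C@@H:2]1[CH2:4][C:1](C(=O)C(F)(F)F)=[N:9]1>>C/[CH:2]=[N:9]/[C:1](C(=O)C(F)(F)F)=[CH2:4]`

`C[C@@H:2]1[CH2:4][C:1](c2c(F)c(F)c(F)c(F)c2F)=[N:9]1>>C/[CH:2]=[N:9]/[C:1](c1c(F)c(F)c(F)c(F)c1F)=[CH2:4]`

Each of the two reactions drawn here, read from left to right, is a four-electron ring opening of a 1-azetine.

The single change between the two structures is the group on C1: the trifluoroacetyl member carries a trifluoroacetyl group there, the pentafluorophenyl member a pentafluorophenyl group. The trifluoroacetyl group is bound through its carbonyl carbon, which also bears a trifluoromethyl group. The pentafluorophenyl group is bound through one carbon of a benzene ring that has fluorine on each of its five remaining carbons. Each reactant is a four-membered ring with one double bond. The ring atoms are C1, C4, C2 and N9: C4 is a methylene carbon, C2 bears a methyl group and one hydrogen, and C1 and N9 are joined by the double bond. In both members one bond breaks, C4-C2, and that opens the ring. C4-C1 rises to a double bond, N9-C2 rises to a double bond, and C1-N9 drops to a single bond. The changed group is attached to C1, which is neither end of C4-C2. C1 stands next to C4, an end of that bond, and belongs to both C4-C1 and C1-N9. The bonds within the group are drawn alike on both sides. Each product is an open-chain azadiene: C2, with its methyl group, is doubly bonded to N9, N9 is singly bonded to C1, and C1, with the varied group, is doubly bonded to the methylene carbon C4.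

The energies in both media rest on the geometries optimised in the gas phase; every barrier below is an electronic energy at B3LYP-D3(BJ)/def2-SVP; a barrier means, for both members, the height above the reactant at its lowest located minimum; a gap is called only where it is larger than 1.0 kcal/mol.

In the gas phase one finds a barrier of 30.1 kcal/mol for the trifluoroacetyl member and of 32.6 kcal/mol for the pentafluorophenyl member: the trifluoroacetyl member has the lower barrier, by 2.5 kcal/mol.

The trifluoroacetyl member comes to a barrier of 29.7 kcal/mol in a conductor-like polarizable continuum model of toluene, the pentafluorophenyl member to one of 32.7 kcal/mol: the trifluoroacetyl member has the lower barrier, by 3.0 kcal/mol.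

The barriers move by -0.4 kcal/mol for the trifluoroacetyl member and by +0.1 kcal/mol for the pentafluorophenyl member between the gas phase and the conductor-like model of toluene; the gap, the pentafluorophenyl member's barrier less the trifluoroacetyl member's, goes from +2.5 kcal/mol to +3.0 kcal/mol: a move of 0.5 kcal/mol.

Among 399 counted pairs that 336 reactions of the class form, the same change of medium moves a barrier by 0.2 kcal/mol in the median and a pair's gap by 0.2 kcal/mol, sizes without sign; eight of ten gaps move by 0.5 kcal/mol or less; of the 266 pairs whose gap is called in the gas phase, the order in the conductor-like model of toluene is the same in 256, the reverse in none and too close to call in 10; the count takes in this pair too.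

When a further pair of the class is taken up, the estimate of the gap in the conductor-like model of toluene is the gap in the gas phase, to within 0.5 kcal/mol in eight cases of ten; a barrier's own median move, 0.2 kcal/mol, does not exceed a gap's 0.2 kcal/mol; what is counted is what the change of medium does to a pair's gap, not the error of the continuum model.

This pair's gap moves by 0.5 kcal/mol, within the allowance of 0.5 kcal/mol; and the order stands: the lower barrier is the trifluoroacetyl member's in the gas phase and in the conductor-like model of toluene.

How often such an estimate holds was counted on some computed cases of the class; for further cases it may hold less often.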